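At the reactant end of the path every bond is still as drawn, and I read the structure the way I read any drawing of a new compound: atom by atom, bridge by bridge. The whole change, with labels on the reacting atoms, is `CC[C@@]1(C(=O)OC)C[C@@H:3]2[CH:6]=[CH:1][C@H:5]1[N:4]=[N:9]2>>CC[C@@]1(C(=O)OC)C[CH:3]=[CH:6][CH:1]=[CH:5]1.[N:9]#[N:4]`.

As drawn, from left to right, this step is a retro-Diels-Alder loss of dinitrogen from the bicyclic adduct of an azine and an alkene.

The starting material, `CC[C@@]1(C(=O)OC)C[C@@H:3]2[CH:6]=[CH:1][C@H:5]1[N:4]=[N:9]2`, is a cage. Counted through the carbons alone, its skeleton is a six-membered ring, and a pair of nitrogens spans that ring. C3 and C5 are the two bridgehead carbons, and each carries one hydrogen. Three bridges of two atoms join them. One bridge is the pair N9 and N4, held by a nitrogen-nitrogen double bond, with N9 on C3 and N4 on C5. The second is the pair C6 and C1, held by a carbon-carbon double bond, with C6 on C3 and C1 on C5. The third is saturated: a methylene group on C3, bonded to a quaternary carbon on C5. That quaternary carbon carries an ethyl group and a methyl ester group. Those two groups stand one atom away from C5, and neither stands on a reacting atom itself. The two bridgeheads therefore differ as drawn: C5 has the substituted carbon as its neighbour, and C3 has the methylene group.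

Now the bonds. Two bonds break, C3-N9 and N4-C5, and each joins a bridgehead carbon to a nitrogen. The nitrogen pair leaves as `[N:9]#[N:4]`, and N9-N4 rises to a triple bond. Among the carbons, nothing new joins up; every change there is a change of order between atoms already bonded. C3-C6 rises to a double bond, C5-C1 rises to a double bond, and C1-C6 drops to a single bond. What remains is `CC[C@]1(C(=O)OC)[CH:5]=[CH:1][CH:6]=[CH:3]C1`, a six-membered carbon ring with the ethyl and ester groups still on their quaternary carbon and the methylene group still bonded to that carbon. In this product the quaternary carbon is bonded to C5, the methylene group is bonded to C3, and each of these two carbons now belongs to a double bond. C3-N9 and N4-C5 are the two bonds whose loss turns the cage into two separate molecules.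

At B3LYP-D3(BJ)/def2-SVP in the gas phase: electronic energies, counted from the minimum at the reactant end of the path; a bond's progress is the share made of its change in Wiberg bond order between the path's two ends. 7.0 kcal/mol up to the saddle point, -36.3 kcal/mol from end to end of the path. The saddle point has C3-N9 at 1.83 Å (bond order 0.58) and N4-C5 at 1.82 Å (bond order 0.59). There the two breaking bonds have come 37% of their way on the mean; in its class, 376 steps computed alike, the median is 39% and eight of ten lie between 36% and 42%: this step lies at the lower edge of that span, within a point of its end. Halved at the median of their reaction energies, -35.3 kcal/mol, these steps show a median of 38% at the saddle points of the more downhill half and of 39% in the other half: within a point of each other: in this class the two halves do not part; this step is of the more downhill half. Over 167 classes computed alike the classes' saddle points lie at a median of 26% in the most downhill third of the classes, by their median reaction energies (-107.9 kcal/mol to -35.0 kcal/mol), of 39% in the middle third and of 51% in the third at the uphill end (-7.8 kcal/mol to +38.4 kcal/mol); this step's class, at -35.3 kcal/mol, stands in the first third; for related steps textbooks know this direction, the more downhill the earlier the saddle point, as the Hammond postulate. In this step's class the bonds have come within 3 points of the class's median in eight of ten or more of the steps: so much to allow for on a next step of the class.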